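`O=C(c1ccc([C:4]#[N+:2][S-:3])cc1)C(F)(F)F.CO[CH:6]=[CH2:9]>>CO[C@H:6]1[C:4](c2ccc(C(=O)C(F)(F)F)cc2)=[N:2][S:3][CH2:9]1`

`O=C(c1ccc([C:4]#[N+:2][S-:3])cc1)C(F)(F)F.C[CH:6]=[CH2:9]>>C[C@H:6]1[C:4](c2ccc(C(=O)C(F)(F)F)cc2)=[N:2][S:3][CH2:9]1`

Each of the two reactions drawn here, read from left to right, is a 1,3-dipolar cycloaddition of a nitrile sulfide to an alkene.

The single change between the two structures sits on the alkene: the methoxy member carries a methoxy group on C6, and the methyl member carries a methyl group on C6. C6 is itself a reacting atom, one that gains a bond, so the varied group stands directly on the reacting centre.

The other partner is the same molecule in both members, a nitrile sulfide. C4 is triple-bonded to N2, N2 carries the formal positive charge, and the sulfur S3 bonded to it carries the formal negative charge. C4 also bears a benzene ring, and para to C4 on that ring stands a ketone carbonyl with a trifluoromethyl group on it.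

The alkene partner is methyl vinyl ether in the methoxy member and propene in the methyl member. In each, C6 is the substituted alkene carbon and C9 is the methylene end.

In both members two bonds form, C4-C6 and S3-C9, and no bond breaks. C6-C9 drops to a single bond. C4-N2 is drawn triple in the reactant and double in the product.

The products are five-membered rings made of C4, N2, S3, C9 and C6. C4 keeps its aryl group, and C6 holds the methoxy or methyl group and one hydrogen.

The zero of both barriers is the separated molecules; each structure is optimised at B3LYP-D3(BJ)/def2-SVP, and the harmonic frequencies are computed on it at the same level; gaps of 1.0 kcal/mol or less are left uncalled; all barriers here come from one level, B3LYP-D3(BJ)/def2-SVP, in the gas phase; to get the zero-point-corrected energy, the harmonic vibrations' zero-point energy is added to the electronic energy.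

In electronic energy one finds a barrier of 7.2 kcal/mol for the methoxy member and of 5.7 kcal/mol for the methyl member: the methyl member has the lower one, by 1.5 kcal/mol.

For the methoxy member the barrier in the zero-point-corrected energy is 8.0 kcal/mol, for the methyl member it is 6.7 kcal/mol: the two lie 1.3 kcal/mol apart, and the methyl member has the lower barrier.

With the change of the kind of energy the methoxy member's barrier moves by +0.8 kcal/mol and the methyl member's by +1.0 kcal/mol: the gap (the methyl member's barrier less the methoxy member's) goes from -1.5 kcal/mol to -1.3 kcal/mol and so moves by 0.2 kcal/mol.

For the 522 pairs counted in this class, which 364 reactions make up, a barrier's move has a median size of 1.1 kcal/mol, a gap's move one of 0.1 kcal/mol, and eight of ten gaps move by no more than 0.3 kcal/mol; among the 284 pairs with a called gap in electronic energy the order is the same in the zero-point-corrected energy for 270, the other way round for none and too close to call for 14; this pair is one of those counted.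

As for a further pair of this class, the gap in the zero-point-corrected energy is usually found within 0.3 kcal/mol of the gap in electronic energy; a single barrier is another matter: its median move, 1.1 kcal/mol, is at least twice the gap's, 0.1 kcal/mol; these numbers leave aside how near the harmonic treatment comes to the truth.

This pair's own move of the gap, 0.2 kcal/mol, lies within the 0.3 kcal/mol of eight in ten; the methyl member has the lower barrier in electronic energy and in the zero-point-corrected energy alike: the order holds.

How often such an estimate holds was counted on some computed cases of the class; for further cases it may hold less often.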